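I start with the drawing. The methyl member reads `C[C:2]1=[CH:8][CH:5]=[CH:3]C1.FC(F)[CH:1]=[O:6]>>C[C@:2]12C[C@H:3]([CH:5]=[CH:8]1)[C@H:1](C(F)F)[O:6]2`. The diene is `C[C:2]1=[CH:8][CH:5]=[CH:3]C1`, and the carbonyl partner is `[O:6]=[CH:1]C(F)F`. A methyl group sits on C2, one end of the diene. A difluoromethyl group sits on C1, the carbonyl carbon. C3, the other end of the diene, carries hydrogen. I mark the new bonds: C3-C1 forms, and C2-O6 forms. C5-C8 rises to a double bond. C3-C5 and C8-C2 drop to single bonds, and C1-O6 drops to a single bond. The reacting atoms form a ring of six atoms, in an endo arrangement.

Now the other member. Its diene is `[CH:5]1=[CH:3]C[C:2](c2ccccc2)=[CH:8]1`, with a phenyl group on C2. The carbonyl partner stays. That is the one change, and it sits on an atom that takes a new bond.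

The forecaster pictured positive charge gathering on C2 while that carbon waited for O6. It reasoned that a phenyl group would spread that charge into its ring, while a methyl group would offer a weaker push. The forecaster argued that phenyl would give up part of its conjugation with the diene. The forecaster judged that loss to weigh less than the charge stabilization. The forecaster concluded that the phenyl member would have the lower barrier, and that the gap would be real.

Unless something else is named, barriers are counted from the separated molecules and given in electronic energy, in the gas phase, at ωB97M-V/def2-TZVP//B3LYP-D3(BJ)/def2-SVP. The blind forecast that the phenyl member would have the lower barrier does not hold: the barrier in electronic energy above the separated molecules at ωB97M-V/def2-TZVP//B3LYP-D3(BJ)/def2-SVP in the gas phase for the methyl member, 9.4 kcal/mol, is lower than that for the phenyl member, 10.9 kcal/mol. On the size of the gap, the blind forecast of 2.0 kcal/mol for the gap by which the phenyl member would lie below the other, both barriers taken in electronic energy above the separated molecules at ωB97M-V/def2-TZVP//B3LYP-D3(BJ)/def2-SVP in the gas phase, came out 3.5 kcal/mol too large.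

I write down the difference. The barrier in electronic energy above the separated molecules at ωB97M-V/def2-TZVP//B3LYP-D3(BJ)/def2-SVP in the gas phase of the phenyl member lies 1.5 kcal/mol above that of the methyl member.

I go to the saddle points now. Charges are IAO charges and bond orders are Wiberg bond orders in the IAO basis, at B3LYP-D3(BJ)/def2-SVP. The group stands on C2. I ask about C2-O6, the new bond on that carbon. At the transition state of the methyl member, C2-O6 is less advanced than C3-C1. C3-C1 is further along than C2-O6 at the transition state of the phenyl member.

How evenly do the two new bonds grow? The synchronicity at the transition state of the methyl member, 0.71, is larger than that at the transition state of the phenyl member, 0.64.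

What sits on the carbon with the group? The charge on C2 at the transition state of the phenyl member, 0.13 e, is more negative than that at the transition state of the methyl member, 0.16 e.

I check the remaining atoms and the overall progress. The two members are about the same in the mean share of their change in bond order that the two forming bonds have made, the charge on C3, the charge on C1 and the charge on O6, all at the transition state.

Where on the path do the saddle points stand? The transition state is central in both members.

Where does the step end? The reaction energy in electronic energy between the separate, relaxed molecules of the two sides at ωB97M-V/def2-TZVP//B3LYP-D3(BJ)/def2-SVP in the gas phase for the methyl member, -21.2 kcal/mol, is lower than that for the phenyl member, -18.4 kcal/mol.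

A last pair of barriers remains. The barrier in electronic energy above the separated molecules at B3LYP-D3(BJ)/def2-SVP in the gas phase for the phenyl member, 7.5 kcal/mol, is higher than that for the methyl member, 5.5 kcal/mol.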